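What strikes the eye first in `[CH2:5]=[CH:3][CH2:8][O:1][c:11]1[cH:6][c:7]2[c:2](C(C)(C)CCC2(C)C)cc1C(N[C@@H]1C[C@@H]2N([C@@H](CCC2)C)CC1)=O>>C1(C)(CCC(C)([C:7]2=[C:2]1C=C(C(=O)N[C@@H]1C[C@H]3CCC[C@H](N3CC1)C)[C:11](=[O:1])[C@H:6]2[CH2:5][CH:3]=[CH2:8])C)C`? The drawing shows the Claisen rearrangement of an allyl aryl ether. As drawn, C5-C6 forms and C8-O1 breaks, while C3-C8 turns into a double bond and C5-C3 becomes a single bond. In the product O1 is a carbonyl oxygen on C11, and C6 carries the allyl group.

The forecaster reasoned that the allyl group should shift from O1 to C6 in one concerted six-membered move. What sets the height of such a move? The forecaster reasoned that the benzene ring would be given up in the dienone, which should make the barrier higher than for an aliphatic allyl vinyl ether. The forecaster assumed the parent allyl phenyl ether as a baseline for the electronic energy. Two features of this substrate were expected to adjust that baseline. The forecaster expected the amide hydrogen to reach O1 in the reactant, and it reasoned that this contact should persist at the saddle point, so that the net effect would be small. It reasoned that the gem-dimethyl carbon on C7 should make the approach of C5 to C6 slightly costly. The forecaster expected the ring's alkyl groups and the amide to cancel each other roughly. What of the geometry? The forecaster pictured a loose transition state, with C8-O1 cleavage running ahead of C5-C6 formation. It expected C8-O1 to be clearly stretched, and it thought the surroundings of C6 would keep C5-C6 from getting any shorter.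

Each of those claims needs a number, and the height comes before anything else. Its terms have to be fixed beforehand. Gas-phase electronic energy is meant, counted from the starting minimum. OrbMol v2 (a neural network potential) produced structures and energies.

The climb comes out as a 34.4 kcal/mol barrier. The blind forecast of 37.0 kcal/mol for the barrier turned out 2.6 kcal/mol too high. The step as a whole comes with a 5.0 kcal/mol reaction energy from the first minimum to the last. A single initial conformer underlies the barrier.

What has to be known next is the state of the bonds at the saddle point. The Wiberg bond orders stem from GFN2-xTB. The three-carbon unit carries a C3-C8 bond order of 1.46 in the transition structure beside a C5-C3 bond order of 1.48. The ring shows a C11-C6 bond order of 1.21, a C6-C7 bond order of 1.25 and a C7-C2 bond order of 1.51. At the oxygen, the calculation yields an O1-C11 bond order of 1.39.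

That leaves the two bonds drawn as changing. How stretched is the breaking one? The reactant shows C8-O1 of length 1.44 Å at the reactant end of the path. Next comes a C8-O1 bond order of 0.34 in the transition state, paired with C8-O1 of length 2.04 Å at the saddle point. The guess of 2.10 Å for C8-O1 turned out 0.06 Å too long.

And the forming bond? The product has a C5-C6 distance of 1.57 Å at the path's end. Set beside that stands a C5-C6 bond order of 0.33 in the transition state, along with C5-C6 of length 2.19 Å in the transition structure. The forecast of 2.30 Å for C5-C6 came out 0.11 Å too long. The potential was trained to match ωB97M-V in def2-TZVPD. To agree with DFT on like steps, the energy of the saddle point was lowered by three tenths of a kcal/mol. A hydrogen bond that is not drawn joins a hydrogen on nitrogen to O1 in the transition structure.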